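In the reaction `CN(C)C(=O)[C:2]1=[C:4](Cl)[CH2:7][C:8](=[O:6])[CH2:1]1>>CN(C)C(=O)[C:2]([C:4](Cl)=[CH2:7])=[CH2:1].[C-:8]#[O+:6]`, a dimethylamide group sits on C2 and a chlorine atom on C4, the two ends of the ring's carbon-carbon double bond. Next to these atoms stand two methylene carbons, C7 bonded to C4 and C1 bonded to C2, and both methylene carbons are bonded to the ketone carbon C8, which carries O6. The ring has five members, all carbon: C2, C4, C7, C8 and C1. The step drawn here, read from left to right, is a cheletropic loss of carbon monoxide from a cyclic ketone to a diene.

The reactant is one neutral molecule, and C8 lies two bonds from C2 and two bonds from C4. The substituents on C2 and C4 differ, so the two sides of the ring are distinct: C1 has the amide-bearing carbon as its neighbour, and C7 the chlorine-bearing carbon. Beyond their ring bonds, C1 and C7 bear two hydrogens each, and C8 bears O6 alone. Two bonds break, C7-C8 and C1-C8, so the ring opens and C8 leaves with O6 as carbon monoxide. C8-O6 is drawn as a double bond in the ketone and as a triple bond in carbon monoxide, where C8 carries a formal negative charge and O6 a formal positive one. In the diene, C7-C4 rises to a double bond, C2-C1 rises to a double bond, and C4-C2 drops to a single bond. C1 and C7 are now methylene ends, while C2 keeps the dimethylamide group and C4 the chlorine atom.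

Electronic energies in the gas phase, barriers from the reactant at its lowest located minimum; both levels on geometries from B3LYP-D3(BJ)/def2-SVP. This step's barrier is 55.5 kcal/mol at B3LYP/def2-SVP and 54.0 kcal/mol at B3LYP-D3(BJ)/def2-SVP: it moves by -1.5 kcal/mol. Its class, 378 steps computed alike, has a median of -1.1 kcal/mol for that change, with eight of ten from -1.8 kcal/mol to -0.6 kcal/mol: this step lies inside that span. Add the class's median to a barrier at B3LYP/def2-SVP: in eight of ten or more of these steps the sum lay within 0.7 kcal/mol of the barrier at B3LYP-D3(BJ)/def2-SVP; on a next step of the class allow for as much. This step's own sum, 54.4 kcal/mol, misses its barrier at B3LYP-D3(BJ)/def2-SVP by 0.4 kcal/mol: within the allowance.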